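Which bonds have to be made, and which have to lose order, in `O=[C:9]=[CH2:5].C[Si](C)(C)[C:8](C)=[C:6]=O>>C[Si](C)(C)[C@:8]1(C)[C:9](=O)[CH2:5][C:6]1=O`? Each reactant carries a carbon-carbon double bond next to a carbon-oxygen double bond: C5-C9 in the one, C8-C6 in the other. C5 carries two hydrogens, and C8 carries the methyl group and the trimethylsilyl group. C5-C6 and C9-C8 are the new bonds, and C5-C9 and C8-C6 each drop to a single bond. The atoms C5, C6, C8 and C9 then make up a four-membered ring, in which C5 stands between the two carbonyl carbons C9 and C6.

The step drawn here, read from left to right, is a [2+2] cycloaddition of two ketenes to a cyclobutane-1,3-dione.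

At which level was the saddle point found? It was optimised at B3LYP-D3(BJ)/def2-SVP in the gas phase, and so were the minima on both sides. Every other level named here is a single point on that set of geometries.

What energies belong to these structures at the geometry's own level? Energies are given in electronic energy at B3LYP-D3(BJ)/def2-SVP in the gas phase, unless something else is named, and a barrier is counted from the separated molecules. The barrier comes out as a 24.7 kcal/mol barrier in electronic energy above the separated molecules at B3LYP-D3(BJ)/def2-SVP in the gas phase. For the step as a whole, the calculation has a -26.6 kcal/mol reaction energy in electronic energy between the separate, relaxed molecules of the two sides at B3LYP-D3(BJ)/def2-SVP in the gas phase.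

What becomes of these values when the basis set alone is exchanged? The next single points keep the functional and take another basis set. They give a 23.5 kcal/mol barrier in electronic energy above the separated molecules at B3LYP-D3(BJ)/6-31G(d)//B3LYP-D3(BJ)/def2-SVP in the gas phase. In electronic energy in the gas phase, the change from B3LYP-D3(BJ)/def2-SVP to B3LYP-D3(BJ)/6-31G(d)//B3LYP-D3(BJ)/def2-SVP lowers the barrier, counted from the separated molecules, by 1.2 kcal/mol. The step as a whole stands at a -27.6 kcal/mol reaction energy in electronic energy between the separate, relaxed molecules of the two sides at B3LYP-D3(BJ)/6-31G(d)//B3LYP-D3(BJ)/def2-SVP in the gas phase.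

And with another functional as well as another basis set? Two levels of that kind remain, and the question for each is how large its shift is and in which direction. The first yields a 29.5 kcal/mol barrier in electronic energy above the separated molecules at M06-2X/6-311+G(d,p)//B3LYP-D3(BJ)/def2-SVP in the gas phase. In electronic energy in the gas phase, the change from B3LYP-D3(BJ)/def2-SVP to M06-2X/6-311+G(d,p)//B3LYP-D3(BJ)/def2-SVP raises the barrier, counted from the separated molecules, by 4.8 kcal/mol. For the whole step it has a -24.7 kcal/mol reaction energy in electronic energy between the separate, relaxed molecules of the two sides at M06-2X/6-311+G(d,p)//B3LYP-D3(BJ)/def2-SVP in the gas phase.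

What does the remaining level say about the same saddle point? Its single point brings a 29.9 kcal/mol barrier in electronic energy above the separated molecules at ωB97M-V/def2-TZVP//B3LYP-D3(BJ)/def2-SVP in the gas phase. In electronic energy in the gas phase, the change from B3LYP-D3(BJ)/def2-SVP to ωB97M-V/def2-TZVP//B3LYP-D3(BJ)/def2-SVP raises the barrier, counted from the separated molecules, by 5.2 kcal/mol. For the whole step, the calculation arrives at a -25.2 kcal/mol reaction energy in electronic energy between the separate, relaxed molecules of the two sides at ωB97M-V/def2-TZVP//B3LYP-D3(BJ)/def2-SVP in the gas phase.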